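Student: How would somebody who has only the drawn structures size up this step, and how far off does that estimate land?

The forecaster pictured a group transfer in which a hydrogen and a carbon are handed from one molecule to the other around a closed loop. Before going on with that reasoning, let me set out what the drawing itself says. The reaction is `NC[CH:1]([OH:6])[CH2:2]O.[NH:4]=[CH2:9]>>NC[CH:1]=[O:6].O[CH2:2][CH2:9][NH2:4]`, and partner A is `NC[CH:1]([OH:6])[CH2:2]O`, which bears C1, C2, O6 and H6, and partner B is `[CH2:9]=[NH:4]`, which bears N4 and C9. Two bonds form and two break. H6 leaves the hydroxyl oxygen, so H6-O6 breaks, and it arrives on the imine nitrogen, so N4-H6 forms. The carbon-carbon link C2-C1 breaks, and the methylene carbon that is set free joins the imine carbon, so C2-C9 forms. What remains of the oxygen-bearing carbon is an aldehyde, `NC[CH:1]=[O:6]`, and the other product is `[NH2:4][CH2:9][CH2:2]O`. The reacting atoms C1, C2, C9, N4, H6 and O6 form a ring of six atoms at the transition state.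

Now the estimate. The forecaster reasoned that breaking one carbon-carbon bond while making another would be costly. It thought that the barrier should therefore lie above what a plain hydrogen-transfer reaction of this type would need. The forecaster judged the small imine to be a reactive acceptor of the group, and it reasoned that this would keep the barrier from going higher still. On the energy balance, the forecaster argued that an imine and an alcohol exchanged for an amine and an aldehyde should come out close to even. From that it inferred that the transition state would sit in the middle of the path. The new carbon-carbon bond was expected to be partly made there, and the bond from oxygen to hydrogen was expected to be stretched but still in being.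

Let us go through the computed saddle point item by item, starting with the geometry. The optimised structure has C2-C9 measuring 2.39 Å at the transition state, against C2-C9 measuring 1.53 Å at the product end of the path. On this distance, the blind forecast of 2.15 Å for C2-C9 at the transition state came out 0.24 Å too short. The hydroxyl bond comes next: it starts as H6-O6 measuring 0.98 Å at the reactant end of the path, and the saddle point shows H6-O6 measuring 1.54 Å at the transition state. The forecast of 1.25 Å for H6-O6 came out 0.29 Å too short. For completeness, the other two distances in the ring are N4-H6 measuring 1.07 Å and C2-C1 measuring 2.14 Å.

How far has each bond come? A word on terms: by bond order is meant the Wiberg bond order in the IAO basis, by charge the IAO charge, at B3LYP-D3(BJ)/def2-SVP. For the two bonds to hydrogen, H6-O6 stands at 79% of its change in bond order at the transition state, and N4-H6 stands at 75% of its change in bond order. For the two carbon-carbon bonds, C2-C1 stands at 52% of its change in bond order, while C2-C9 stands at 28% of its change in bond order. Over the whole ring, on average the four forming and breaking bonds stand at 58% of their change in bond order. As to where the saddle point lies along the path, the blind forecast that the transition state would be central holds: this is a central transition state. The calculation also says that along the path the bonds change in one stage, and the saddle point carries a single imaginary frequency of 549i cm-1.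

That leaves the height of the climb. The convention for the energies is this: what follows is electronic energy at ωB97M-V/def2-TZVP on geometries from B3LYP-D3(BJ)/def2-SVP in the gas phase wherever nothing else is named, with each barrier counted from the complex of the two partners. Between the two ends the calculation finds a reaction energy of -4.6 kcal/mol in electronic energy between the minima at the two ends of the path at ωB97M-V/def2-TZVP//B3LYP-D3(BJ)/def2-SVP in the gas phase. At this level and between these minima, the step is more downhill than the near-even balance that the forecaster expected. The functional used for the geometry itself yields a barrier of 61.7 kcal/mol in electronic energy above the complex of the two partners at B3LYP-D3(BJ)/def2-SVP in the gas phase. A second functional on the same structures returns a barrier of 67.9 kcal/mol in electronic energy above the complex of the two partners at M06-2X/def2-TZVP//B3LYP-D3(BJ)/def2-SVP in the gas phase. The value to be set against the estimate is a barrier of 68.9 kcal/mol in electronic energy above the complex of the two partners at ωB97M-V/def2-TZVP//B3LYP-D3(BJ)/def2-SVP in the gas phase. In the matter of the barrier, the blind forecast of 42.0 kcal/mol for the barrier in electronic energy above the complex of the two partners at ωB97M-V/def2-TZVP//B3LYP-D3(BJ)/def2-SVP in the gas phase came out 26.9 kcal/mol too low.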